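A: Both paths open one four-membered ring with a single nitrogen in it. The Z-imine path starts from `Fc1c(F)c(F)c([C@@H:7]2[CH2:3][C:8](c3ccccc3)=[N:5]2)c(F)c1F`, the E-imine path from `Fc1c(F)c(F)c([C@H:7]2[CH2:3][C:8](c3ccccc3)=[N:5]2)c(F)c1F`, its mirror image at C7. The hand drawn is arbitrary: either enantiomer can take either path.

B: And the bonds? Does one path break something the other keeps?

A: The bonds are the same on both. The Z-imine step is `Fc1c(F)c(F)c([C@@H:7]2[CH2:3][C:8](c3ccccc3)=[N:5]2)c(F)c1F>>Fc1c(F)c(F)c(/[CH:7]=[N:5]\[C:8](c2ccccc2)=[CH2:3])c(F)c1F` and the E-imine step is `Fc1c(F)c(F)c([C@H:7]2[CH2:3][C:8](c3ccccc3)=[N:5]2)c(F)c1F>>Fc1c(F)c(F)c(/[CH:7]=[N:5]/[C:8](c2ccccc2)=[CH2:3])c(F)c1F`. Read the labels: the ring holds C3, C7, N5 and C8, with the phenyl group on C8 and the pentafluorophenyl group on C7.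

B: What happens to them?

A: C3-C7 breaks. C8-N5 drops to a single bond. C3-C8 rises to a double bond. N5-C7 rises to a double bond. The ring is open then: a chain running C3, C8, N5, C7, with a methylene end at C3.

B: Does any bond form between atoms that were apart?

A: None as drawn. The atoms of C3-C8, N5-C7 and C8-N5 are bonded in the ring already, and each hydrogen stays where it was.

B: Then where is the fork?

A: At N5-C7. C7 is a stereocentre in the ring and a doubly bonded carbon in the open chain. That double bond is drawn Z in `C=C(/N=C\c1c(F)c(F)c(F)c(F)c1F)c1ccccc1` and E in `C=C(/N=C/c1c(F)c(F)c(F)c(F)c1F)c1ccccc1`. The two paths go by those names, Z-imine and E-imine.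

B: So the open questions are these. How far has the breaking bond come at each transition state? What barrier does each path have? Does the calculation favour one of them?

A: Start with C3-C7, the one bond that breaks. Bond orders are Wiberg bond orders in the IAO basis, at B3LYP-D3(BJ)/def2-SVP. On the Z-imine path, C3-C7 has covered 49% of the way to its product bond order at the Z-imine transition state.

B: And on the E-imine path?

A: There, C3-C7 has covered 46% of the way to its product bond order at the E-imine transition state.

B: Where on the path do the two transition states stand?

A: The transition state is central in both paths.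

B: Now the heights. What does the calculation give for the two barriers?

A: For the energies that come now, the level is ωB97M-V/def2-TZVP//B3LYP-D3(BJ)/def2-SVP in the gas phase and the energies are given in electronic energy, unless something else is named; a barrier is counted from the reactant at its lowest located minimum. In the calculation, from the Z-imine path to the E-imine path the barrier in electronic energy above the reactant at its lowest located minimum at ωB97M-V/def2-TZVP//B3LYP-D3(BJ)/def2-SVP in the gas phase goes down by 6.5 kcal/mol, from 40.7 kcal/mol to 34.2 kcal/mol.

B: And the verdict between the two?

A: The E-imine path is favoured over the Z-imine path, of the paths computed.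

B: Do the transition states differ in how far C3-C7 has moved?

A: The share of its change in bond order that C3-C7 has made at the Z-imine transition state, 49%, and that at the E-imine transition state, 46%, are about the same.

B: What of the two products, each set against its ring?

A: Computed for the products, the reaction energy in electronic energy between the separate, relaxed molecules of the two sides at ωB97M-V/def2-TZVP//B3LYP-D3(BJ)/def2-SVP in the gas phase on the Z-imine path, 2.7 kcal/mol, is higher than that on the E-imine path, 1.0 kcal/mol.

B: And the barriers at the level of the geometry?

A: Here the calculation finds that the barrier in electronic energy above the reactant at its lowest located minimum at B3LYP-D3(BJ)/def2-SVP in the gas phase on the Z-imine path, 35.8 kcal/mol, is higher than that on the E-imine path, 29.9 kcal/mol.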